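`c1cc(C/[C:7](=[O+:8]/[O-:5])[CH2:6]c2ccoc2)co1>>c1cc(C/[C:7]([O:8][OH:5])=[CH:6]/c2ccoc2)co1`

`c1cc(C/[C:7](=[O+:8]/[O-:5])[CH2:6]c2ccncc2)ccn1>>c1cc(C/[C:7]([O:8][OH:5])=[CH:6]/c2ccncc2)ccn1`

The two reactions drawn here belong to one class: read from left to right, each is a 1,4-shift of a hydrogen from the syn alkyl group of a carbonyl oxide to its end oxygen.

The change between the two structures is the kind of ring carried by C6 and by the other methylene group on C7: a 3-furyl group in the 3-furyl member and a 4-pyridyl group in the 4-pyridyl member. The 3-furyl group is a five-membered ring of four carbons and one oxygen, joined through a ring carbon that is not bonded to that oxygen. The 4-pyridyl group is a six-membered ring of five carbons and one nitrogen, joined through the ring carbon opposite the nitrogen. In each member one such ring stands directly on C6, an atom that loses a bond. Each reactant is a carbonyl oxide: C7 is double-bonded to O8, which bears a formal positive charge and is joined to the terminal O5, which bears a formal negative charge. C7 also carries two methylene groups. One is C6, which holds H6; the other bears the same ring as C6 and keeps its bonds as drawn. In both reactions H6-C6 breaks and H6-O5 forms. C6-C7 rises to a double bond, and C7-O8 drops to a single bond. The products are vinyl hydroperoxides without formal charges: O5 carries the former H6, O8 links O5 to C7, and C6 keeps its ring and its remaining hydrogen.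

Both media are asked on one set of geometries, optimised in the gas phase; the kind of energy and the level stay the same throughout: electronic energy, at B3LYP-D3(BJ)/def2-SVP; a gap is called only where it is larger than 1.0 kcal/mol; a barrier means, for both members, the height above the reactant at its lowest located minimum.

The barriers in the gas phase are 19.6 kcal/mol for the 3-furyl member and 18.7 kcal/mol for the 4-pyridyl member; the gap, 0.9 kcal/mol, is too close to call.

In a conductor-like polarizable continuum model of acetonitrile one finds a barrier of 22.1 kcal/mol for the 3-furyl member and of 20.9 kcal/mol for the 4-pyridyl member, a gap of 1.2 kcal/mol with the 4-pyridyl member as the lower.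

Between the gas phase and the conductor-like model of acetonitrile the two barriers move by +2.5 kcal/mol (the 3-furyl member) and +2.2 kcal/mol (the 4-pyridyl member); with its sign, as the 4-pyridyl member's barrier less the 3-furyl member's, the gap reads -0.9 kcal/mol and then -1.2 kcal/mol: a move of 0.3 kcal/mol.

Over 82 counted pairs, made of 38 reactions of this class, a single barrier moves by a median of 2.2 kcal/mol, the gap of a pair by a median of 0.9 kcal/mol, signs left aside; eight of ten gaps keep within 1.9 kcal/mol; 54 of the pairs have a gap that is called in the gas phase: in the conductor-like model of acetonitrile the order is kept in 46 of these, turned round in 1 and too close to call in 7; this pair is among those counted.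

Turning to a further pair of the class, the gap in the gas phase carries over to the conductor-like model of acetonitrile as it is, within 1.9 kcal/mol in eight cases of ten; the barriers themselves move at least twice as far: 2.2 kcal/mol in the median against 0.9 kcal/mol; how true the continuum model is lies outside these numbers.

Worked on this pair: a move of 0.3 kcal/mol, within the 1.9 kcal/mol that eight of ten keep; and an order that cannot be called in the gas phase is called in the conductor-like model of acetonitrile: the lower barrier is the 4-pyridyl member's.

How often such an estimate holds was counted on some computed cases of the class; for further cases it may hold less often.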